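Student: How does this step run, and how high is its barrier: `O=Cc1ccc(/[N:4]=[CH:2]/[O:7][c:3]2ccccc2)cc1>>O=Cc1ccc([N:4]([CH:2]=[O:7])[c:3]2ccccc2)cc1`?

Tutor: Let us go through it slowly, and start with what the drawing shows. N4 carries a benzene ring with a formyl group in the para position, and N4 is double-bonded to C2. C2 carries one hydrogen and O7. O7 is joined through C3 to a phenyl ring with no substituent. On the right of the arrow, N4 carries both rings and C2 carries its hydrogen and O7. So C3-O7 breaks and C3-N4 forms, which moves the phenyl ring from O7 to N4. Meanwhile O7-C2 rises to a double bond and C2-N4 drops to a single bond.

The step drawn here, read from left to right, is a Chapman rearrangement.

What would one expect from these structures? The forecaster reasoned that the lone pair of N4 would have to attack an unactivated ring at C3. It argued that the formyl group should drain electron density from N4. It pictured a tight cyclic geometry through N4, C2, O7 and C3. The forecaster judged the barrier from these three handicaps. It reasoned that C3-N4 would form ahead of C3-O7 breaking, because the carbon-oxygen bond should let go only once the new bond was substantially present. It expected a single passage with no intermediate, since the ring would have nothing to hold one. It also expected the saddle to sit around the middle of the path, since the geometric constraint should hold both bonds midway there.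

Now to the calculation. Energies are given in electronic energy at B3LYP-D3(BJ)/def2-SVP in the gas phase, unless something else is named, and a barrier is counted from the minimum at the reactant end of the path. The bond orders are of Wiberg's kind, in the IAO basis.

Where does the transition state lie? The transition state lies at 45% of the stretch of the path in which the bonds change. As for its position, the blind forecast that the transition state would be central holds: judged by how far the bond changes have come, the transition state is central.

How high is that saddle? The calculation gives a barrier in electronic energy above the minimum at the reactant end of the path at B3LYP-D3(BJ)/def2-SVP in the gas phase that comes to 44.7 kcal/mol. Beside it stands a barrier in electronic energy above the minimum at the reactant end of the path at ωB97M-V/def2-TZVP//B3LYP-D3(BJ)/def2-SVP in the gas phase that comes to 46.4 kcal/mol. The blind forecast of 40.0 kcal/mol for the barrier in electronic energy above the minimum at the reactant end of the path at B3LYP-D3(BJ)/def2-SVP in the gas phase was 4.7 kcal/mol too low.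

Keep your eye on C3 and its two partners, N4 and O7. At 49% of the stretch of the path in which the bonds change the electronic energy at B3LYP-D3(BJ)/def2-SVP in the gas phase is 44.3 kcal/mol above the minimum at the reactant end of the path, with C3-N4 at 1.90 Å (bond order 0.52), C3-O7 at 1.86 Å (0.43).

And what is the sequence of C3-N4 and C3-O7? C3-N4 reaches half of its change at 48% of the stretch of the path in which the bonds change, and C3-O7 reaches half of its change at 45% of that stretch. The blind forecast that C3-N4 would change before C3-O7 along the path stays open: the calculation does not settle it. Then the shape of the path: the forecast that the path would run in one stage holds: along the path the bonds change in one stage.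

Stay with C3, N4 and O7 for one more point: at 98% of the stretch of the path in which the bonds change the electronic energy at B3LYP-D3(BJ)/def2-SVP in the gas phase is 5.4 kcal/mol above the minimum at the reactant end of the path, with C3-N4 at 1.53 Å (bond order 0.93), C3-O7 at 2.31 Å (0.03). The point at 98% of that stretch is not the path's end: its energy stands 22.2 kcal/mol above the minimum at the product end of the path. The step has a reaction energy in electronic energy between the minima at the two ends of the path at B3LYP-D3(BJ)/def2-SVP in the gas phase that comes to -16.8 kcal/mol.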